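`N#Cc1cccc(/[C:11]([CH:3]=[CH2:8])=[CH:6]/[CH:7]=[CH:9]\[CH3:5])c1>>N#Cc1cccc([C:11](=[CH:3]/[CH3:8])/[CH:6]=[CH:7]\[CH:9]=[CH2:5])c1`

`CCOC(=O)/[C:11]([CH:3]=[CH2:8])=[CH:6]/[CH:7]=[CH:9]\[CH3:5]>>CCOC(=O)[C:11](=[CH:3]/[CH3:8])/[CH:6]=[CH:7]\[CH:9]=[CH2:5]`

The two reactions drawn here belong to one class: read from left to right, each is a [1,7]-sigmatropic hydrogen shift.

What stays the same in the 3-cyanophenyl member and the ethoxycarbonyl member is the carbon chain that reacts: seven atoms, C8, C3, C11, C6, C7, C9 and C5, joined in that sequence. Each reactant is a conjugated triene with double bonds at C3-C8, C6-C11 and C9-C7. C8 is a terminal methylene carbon, and C5 is a methyl carbon that bears H5. In both reactions H5 shifts from one end of this chain to the other: the H5-C5 bond breaks and the H5-C8 bond forms. The bonds between the two ends change in the same step: C5-C9, C7-C6 and C11-C3 each rise to a double bond, and C9-C7, C6-C11 and C3-C8 each drop to a single bond.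

The one group that is changed is the substituent on C11. In the 3-cyanophenyl member, C11 bears a benzene ring through one ring carbon, and a cyano group stands on the ring meta to that carbon. In the ethoxycarbonyl member, C11 bears an ester group through its carbonyl carbon, and the ester oxygen carries an ethyl group. No bond to hydrogen forms or breaks at C11, which stands two bonds from C8 and four bonds from C5. Each product is again a conjugated triene with its group on C11, now with C5 as the terminal methylene carbon and C8 as the methyl carbon that bears H5.

A gap is called only where it is larger than 1.0 kcal/mol; every barrier below is computed at B3LYP-D3(BJ)/def2-SVP in the gas phase; the two barriers have the same kind of zero: the reactant at its lowest located minimum; one set of geometries, from B3LYP-D3(BJ)/def2-SVP, serves both kinds of energy, and the harmonic frequencies come from there too; the free energies are for 298.15 K, each molecule taken as an ideal gas at 1 atm.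

In electronic energy one finds a barrier of 21.7 kcal/mol for the 3-cyanophenyl member and of 20.7 kcal/mol for the ethoxycarbonyl member: the two lie 1.0 kcal/mol apart, too close to call.

In free energy the barrier is 21.3 kcal/mol for the 3-cyanophenyl member and 20.2 kcal/mol for the ethoxycarbonyl member: the two lie 1.1 kcal/mol apart, and the ethoxycarbonyl member has the lower barrier.

The barriers move by -0.4 kcal/mol for the 3-cyanophenyl member and by -0.5 kcal/mol for the ethoxycarbonyl member between electronic energy and free energy; the gap, the ethoxycarbonyl member's barrier less the 3-cyanophenyl member's, goes from -1.0 kcal/mol to -1.1 kcal/mol: a move of 0.1 kcal/mol.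

Across 164 counted pairs of 66 reactions in this class, barriers move by 0.7 kcal/mol in the median, gaps by 0.3 kcal/mol, each taken without its sign; in eight of ten pairs the gap moves by 0.7 kcal/mol at most; among the 102 pairs with a called gap in electronic energy the order is the same in free energy for 79, the other way round for none and too close to call for 23; this pair is one of those counted.

As for a further pair of this class, carry the gap over from electronic energy to free energy unchanged and allow 0.7 kcal/mol, which covers eight cases of ten; the barriers themselves move at least twice as far: 0.7 kcal/mol in the median against 0.3 kcal/mol; none of these numbers says how accurate the harmonic treatment is.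

Worked on this pair: a move of 0.1 kcal/mol, within the allowance of 0.7 kcal/mol; too close to call in electronic energy, the pair's order is called in free energy: the ethoxycarbonyl member has the lower barrier.

How often such an estimate holds was counted on some computed cases of the class; for further cases it may hold less often.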